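When three bonds change in one elementary step, which of them trails the other two? The case under discussion is `CC(=O)[C:4](C)(C)[C:7](=[O:1])[N-:8][Br:9]>>CC(=O)[C:4](C)(C)[N:8]=[C:7]=[O:1].[Br-:9]`. The step drawn here, read from left to right, is a Hofmann rearrangement of an N-haloamide anion to an isocyanate and a halide ion.

In the anion, N8 bears the formal negative charge and holds Br9; it is joined to the carbonyl carbon C7, which in turn is attached to C4. C4 carries two methyl groups and an acetyl group, and no hydrogen. The drawing demands two breaking bonds, C4-C7 and N8-Br9, and one new bond, C4-N8, while C7-N8 rises to a double bond. Bromide departs as the free ion. Three questions are open. Does the path pass through any intermediate? How far has each bond travelled at the saddle point? And which atom holds the negative charge there?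

On the first count, the path has a single stage, and the saddle point is central.

For the geometry, the anion starts with C4-C7 at 1.56 Å at the reactant end of the path and N8-Br9 at 1.96 Å. The optimised saddle point has 2.21 Å for C4-N8 and 1.87 Å for C4-C7 and 2.51 Å for N8-Br9 at the transition state. Bond orders put a forming and a breaking bond on one scale. By bond order is meant the Wiberg bond order in the IAO basis, by charge the IAO charge, at B3LYP-D3(BJ)/ma-def2-SVP (with p functions on hydrogen). On that scale, C4-N8 stands at 22% of its change in bond order at the transition state, C4-C7 stands at 49% of its change in bond order, and N8-Br9 stands at 62% of its change in bond order. The three forming and breaking bonds have made 44% of their change in bond order on average. As for the sequence, along the path C4-C7 changes before C4-N8, and along the path C4-N8 lags behind N8-Br9. Around C7, the saddle point has a C7-N8 bond order of 1.80 at the transition state and a C7-O1 bond order of 1.61.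

Turning to the negative charge, the anion has a charge of -0.57 e on N8 at the reactant end of the path and a charge of -0.10 e on Br9. The saddle point has a charge of -0.37 e on N8 at the transition state and a charge of -0.65 e on Br9.

What remains is the height of the step and where it ends. What follows is electronic energy with zero-point energy at ωB97M-V/def2-TZVP on geometries from B3LYP-D3(BJ)/ma-def2-SVP (with p functions on hydrogen) in a conductor-like polarizable continuum model of water, with each barrier counted from the reactant at its lowest located minimum, wherever nothing else is named; the geometries were optimised in that medium too. The climb to the saddle point comes out as a barrier of 22.0 kcal/mol at ωB97M-V/def2-TZVP//B3LYP-D3(BJ)/ma-def2-SVP (with p functions on hydrogen) in a conductor-like polarizable continuum model of water, in electronic energy with zero-point energy, above the reactant at its lowest located minimum. The whole step ends with a reaction energy of -39.8 kcal/mol at ωB97M-V/def2-TZVP//B3LYP-D3(BJ)/ma-def2-SVP (with p functions on hydrogen) in a conductor-like polarizable continuum model of water, in electronic energy with zero-point energy, between the separate, relaxed molecules of the two sides.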